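Look first at what sits on the reacting atoms. The dipole `C[N+:5](=[CH2:6])[N-:8]C(=O)C(F)(F)F` has a bare methylene at C6, next to N5, and N5 also carries a methyl group. At the other end of the dipole, N8 carries the trifluoroacetyl group. The alkene `CC/[CH:9]=[CH:4]/C` is trans, and each of its two carbons has one hydrogen and one alkyl group: a methyl group on C4 and an ethyl group on C9.

The fork is about which alkene carbon goes to which end of the dipole. In one pairing C6-C4 and N8-C9 form, as in `C[N+:5](=[CH2:6])[N-:8]C(=O)C(F)(F)F.CC/[CH:9]=[CH:4]/C>>CC[C@@H:9]1[N:8](C(=O)C(F)(F)F)[N:5](C)[CH2:6][C@H:4]1C`, and these paths go by the name methyl-bearing carbon at carbon. In the other pairing C6-C9 and N8-C4 form, as in `C[N+:5](=[CH2:6])[N-:8]C(=O)C(F)(F)F.CC/[CH:9]=[CH:4]/C>>CC[C@@H:9]1[CH2:6][N:5](C)[N:8](C(=O)C(F)(F)F)[C@H:4]1C`, and these paths go by the name methyl-bearing carbon at nitrogen. In both pairings the C6-N5 double bond drops to a single bond, and the C4-C9 double bond does the same. Each pairing comes in an endo form and an exo form: four paths in all, from the same two molecules.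

From the structures alone, the forecaster reasoned that the bond to C6 would run ahead of the bond to N8. The alkene carbon still waiting for N8 would then carry a trace of positive charge, and that carbon should be better off with the ethyl group. The forecaster expected that the paths with the methyl-bearing carbon at carbon would each lie below their partners at nitrogen. The forecaster reasoned that the exo form would put the smaller group on the trifluoroacetyl side. It thought that the exo form should lie below the endo form in each pairing. The forecaster judged that the barriers would rise in this order: exo at carbon, exo at nitrogen, endo at carbon, endo at nitrogen.

Now the energies. Unless something else is named, an energy here is an electronic energy at ωB97M-V/def2-TZVP on geometries from B3LYP-D3(BJ)/def2-SVP in the gas phase and a barrier is counted from the separated molecules. The blind forecast that the barriers would rise in the order the exo methyl-bearing carbon at carbon path, the exo methyl-bearing carbon at nitrogen path, the endo methyl-bearing carbon at carbon path and the endo methyl-bearing carbon at nitrogen path does not hold: in rising order of the barrier in electronic energy above the separated molecules at ωB97M-V/def2-TZVP//B3LYP-D3(BJ)/def2-SVP in the gas phase: the exo methyl-bearing carbon at nitrogen path, 11.0 kcal/mol, and the endo methyl-bearing carbon at carbon path, 11.4 kcal/mol, about the same; the endo methyl-bearing carbon at nitrogen path, 12.6 kcal/mol, and the exo methyl-bearing carbon at carbon path, 12.8 kcal/mol, about the same.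

Next come the four transition states; throughout, the bond orders are of Wiberg's kind, in the IAO basis, at B3LYP-D3(BJ)/def2-SVP. Start with the endo methyl-bearing carbon at carbon path, where C6 meets C4 and N8 meets C9. Its optimised structure has lengths of 2.12 Å for C6-C4 and 2.36 Å for N8-C9 at the transition state of the endo methyl-bearing carbon at carbon path and a synchronicity of 0.74 at the transition state of the endo methyl-bearing carbon at carbon path. On average the two forming bonds stand at 32% of their change in bond order at the transition state of the endo methyl-bearing carbon at carbon path, and C6-C4 is further along than N8-C9 at the transition state of the endo methyl-bearing carbon at carbon path.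

The endo methyl-bearing carbon at nitrogen path pairs the atoms the other way, C6 with C9 and N8 with C4. There the calculation has lengths of 2.16 Å for C6-C9 and 2.36 Å for N8-C4 at the transition state of the endo methyl-bearing carbon at nitrogen path and a synchronicity of 0.77 at the transition state of the endo methyl-bearing carbon at nitrogen path. On average the two forming bonds stand at 31% of their change in bond order at the transition state of the endo methyl-bearing carbon at nitrogen path.

The exo form of that same pairing is the exo methyl-bearing carbon at nitrogen path. Its saddle point has lengths of 2.11 Å for C6-C9 and 2.38 Å for N8-C4 at the transition state of the exo methyl-bearing carbon at nitrogen path and a synchronicity of 0.73 at the transition state of the exo methyl-bearing carbon at nitrogen path. On average the two forming bonds stand at 32% of their change in bond order at the transition state of the exo methyl-bearing carbon at nitrogen path, and at the transition state of the exo methyl-bearing carbon at nitrogen path, C6-C9 is further along than N8-C4.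

The fourth is the exo methyl-bearing carbon at carbon path, with C6 on C4 and N8 on C9. The geometry here has lengths of 2.17 Å for C6-C4 and 2.35 Å for N8-C9 at the transition state of the exo methyl-bearing carbon at carbon path and a synchronicity of 0.79 at the transition state of the exo methyl-bearing carbon at carbon path. On average the two forming bonds stand at 31% of their change in bond order at the transition state of the exo methyl-bearing carbon at carbon path. Across the series, the transition state is early in all four paths.

Now the exo methyl-bearing carbon at nitrogen path and the endo methyl-bearing carbon at carbon path side by side. The barrier in electronic energy above the separated molecules at ωB97M-V/def2-TZVP//B3LYP-D3(BJ)/def2-SVP in the gas phase of the endo methyl-bearing carbon at carbon path and that of the exo methyl-bearing carbon at nitrogen path lie 0.4 kcal/mol apart, which counts as about the same. The exo methyl-bearing carbon at nitrogen path and the endo methyl-bearing carbon at carbon path lie too close to name a winner.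

Two further gaps start from the exo methyl-bearing carbon at nitrogen path. The barrier in electronic energy above the separated molecules at ωB97M-V/def2-TZVP//B3LYP-D3(BJ)/def2-SVP in the gas phase of the exo methyl-bearing carbon at nitrogen path lies 1.6 kcal/mol below that of the endo methyl-bearing carbon at nitrogen path. The barrier in electronic energy above the separated molecules at ωB97M-V/def2-TZVP//B3LYP-D3(BJ)/def2-SVP in the gas phase of the exo methyl-bearing carbon at nitrogen path lies 1.8 kcal/mol below that of the exo methyl-bearing carbon at carbon path. Over all four paths the calculation has a range of 1.8 kcal/mol between the lowest and the highest value of the barrier in electronic energy above the separated molecules at ωB97M-V/def2-TZVP//B3LYP-D3(BJ)/def2-SVP in the gas phase in the series.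

Beyond the saddle points lie the four products: `CC[C@H:9]1[C@H:4](C)[CH2:6][N:5](C)[N:8]1C(=O)C(F)(F)F`, `CC[C@@H:9]1[CH2:6][N:5](C)[N:8](C(=O)C(F)(F)F)[C@H:4]1C`, `CC[C@H:9]1[CH2:6][N:5](C)[N:8](C(=O)C(F)(F)F)[C@@H:4]1C` and `CC[C@@H:9]1[C@@H:4](C)[CH2:6][N:5](C)[N:8]1C(=O)C(F)(F)F`. Within each pairing the endo and exo products are drawn as mirror images, but the hand drawn is arbitrary: each path gives both enantiomers. Each ring now holds C6, N5 and N8 along with the two alkene carbons. In rising order of the reaction energy in electronic energy between the separate, relaxed molecules of the two sides at ωB97M-V/def2-TZVP//B3LYP-D3(BJ)/def2-SVP in the gas phase: the endo methyl-bearing carbon at carbon path, -48.3 kcal/mol, and the endo methyl-bearing carbon at nitrogen path, -48.3 kcal/mol, and the exo methyl-bearing carbon at carbon path, -48.3 kcal/mol, and the exo methyl-bearing carbon at nitrogen path, -48.3 kcal/mol, about the same.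

A second set of barriers comes from the method used for the geometries. Here stands a barrier of 4.5 kcal/mol in electronic energy above the separated molecules at B3LYP-D3(BJ)/def2-SVP in the gas phase on the endo methyl-bearing carbon at carbon path. Then comes a barrier of 5.8 kcal/mol in electronic energy above the separated molecules at B3LYP-D3(BJ)/def2-SVP in the gas phase on the endo methyl-bearing carbon at nitrogen path. Next is a barrier of 4.2 kcal/mol in electronic energy above the separated molecules at B3LYP-D3(BJ)/def2-SVP in the gas phase on the exo methyl-bearing carbon at nitrogen path. The fourth is a barrier of 6.0 kcal/mol in electronic energy above the separated molecules at B3LYP-D3(BJ)/def2-SVP in the gas phase on the exo methyl-bearing carbon at carbon path.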